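In `CCC/[CH:7]=[CH:2]\[O:8][CH2:9]/[CH:1]=[CH:5]/C` an oxygen atom, O8, links two unsaturated carbon chains. On one side O8 is bonded to C2, which is doubly bonded to C7, and C7 carries a propyl group. On the other side O8 is bonded to the methylene carbon C9, which is joined to C1; C1 is doubly bonded to C5, and C5 carries a methyl group. Counted along the chain, the atoms C7, C2, O8, C9, C1 and C5 stand in a row, with the substituted carbons C7 and C5 at its two ends. The product `CCC[C@H:7]([C@H:5](C)[CH:1]=[CH2:9])[CH:2]=[O:8]` shows what has to happen. C7-C5 forms, and O8-C9 breaks. C2-O8 rises to a double bond, giving the aldehyde group, and C9-C1 rises to a double bond, giving the terminal vinyl group. C7-C2 drops to a single bond, and C1-C5 drops to a single bond. Both C7 and C5 become stereocentres, the one bearing propyl and the aldehyde group, the other bearing methyl and the vinyl group.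

At the saddle point the reacting atoms form a ring of six atoms in a chair shape. That structure, like the minima on both sides of it, was optimised at B3LYP-D3(BJ)/def2-SVP in the gas phase; every other level named below is a single point on these geometries. How high is the barrier, and how does the number depend on the level at which it is evaluated?

An energy needs its convention stated: what follows is electronic energy at B3LYP-D3(BJ)/def2-SVP in the gas phase wherever nothing else is named, with each barrier counted from the reactant at its lowest located minimum. The shifts come before the barriers themselves. With the basis set alone exchanged, going from B3LYP-D3(BJ)/def2-SVP to B3LYP-D3(BJ)/def2-TZVP//B3LYP-D3(BJ)/def2-SVP, in electronic energy in the gas phase, moves the barrier, counted from the reactant at its lowest located minimum, by 1.0 kcal/mol, which counts as about the same. For the next level, going from B3LYP-D3(BJ)/def2-SVP to M06-2X/6-311+G(d,p)//B3LYP-D3(BJ)/def2-SVP, in electronic energy in the gas phase, raises the barrier, counted from the reactant at its lowest located minimum, by 5.5 kcal/mol. For the remaining level, going from B3LYP-D3(BJ)/def2-SVP to ωB97X-D/6-311+G(d,p)//B3LYP-D3(BJ)/def2-SVP, in electronic energy in the gas phase, raises the barrier, counted from the reactant at its lowest located minimum, by 4.7 kcal/mol.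

What are the barriers themselves, level by level? Taken in the same order, on the geometries optimised at B3LYP-D3(BJ)/def2-SVP, the saddle point's and those of the minima on both sides, the barrier in electronic energy above the reactant at its lowest located minimum in the gas phase comes to 25.9 kcal/mol at B3LYP-D3(BJ)/def2-SVP, 24.9 kcal/mol at B3LYP-D3(BJ)/def2-TZVP, 31.4 kcal/mol at M06-2X/6-311+G(d,p) and 30.7 kcal/mol at ωB97X-D/6-311+G(d,p).

What does the rearrangement return in energy? At the geometry's own level the calculation finds a reaction energy of -14.5 kcal/mol in electronic energy between the separate, relaxed molecules of the two sides at B3LYP-D3(BJ)/def2-SVP in the gas phase. The second level yields a reaction energy of -13.9 kcal/mol in electronic energy between the separate, relaxed molecules of the two sides at B3LYP-D3(BJ)/def2-TZVP//B3LYP-D3(BJ)/def2-SVP in the gas phase. The third has a reaction energy of -15.7 kcal/mol in electronic energy between the separate, relaxed molecules of the two sides at M06-2X/6-311+G(d,p)//B3LYP-D3(BJ)/def2-SVP in the gas phase. The fourth comes to a reaction energy of -17.9 kcal/mol in electronic energy between the separate, relaxed molecules of the two sides at ωB97X-D/6-311+G(d,p)//B3LYP-D3(BJ)/def2-SVP in the gas phase.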